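`[H]/N=[C:8](/O[C:4](C)=[O:3])[C:6](C)=O`

Which bonds have to be made and broken among C4, C6, C8 and O3 in this step, `[H]/N=[C:8](/O[C:4](C)=[O:3])[C:6](C)=O>>[H]/N=[C:8]1/O[C:4]1(C)[O:3][C:6](C)=O`? The steps classed with this one are steps that start from one molecule, taken from two public data sets and computed anew; they share one pattern of bonds with it: a carbon-carbon bond forms, a carbon-oxygen bond forms, a carbon-carbon bond breaks and a carbon-oxygen double bond becomes a single bond. Membership goes by the changing bonds and by which of them share an atom, not by what else the molecule bears; the largest member has 10 non-hydrogen atoms.

Here is your answer: C8-C4 and C6-O3 form, C8-C6 breaks, and C4-O3 drops to a single bond. What are you starting from? A neutral open chain with no ring in it. C8 carries a double bond to an imine nitrogen, which bears one hydrogen, and a single bond to an oxygen that leads on to C4. C4 is the carbonyl carbon of an acetyl group, with O3 as its carbonyl oxygen. C6, bonded to C8, is the carbonyl carbon of a second acetyl group. Where does the acetyl group of C6 end up? On O3. At the saddle point, C8, C4, O3 and C6 form a ring of four atoms.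

What is new in the product? A three-membered ring of C8, C4 and the oxygen between them. C8 now bears the imine nitrogen, the ring oxygen and C4. C4 bears the ring oxygen, C8, its methyl group and O3, and O3 is the single-bonded oxygen of an acetate group, joined to C6.

On geometries from B3LYP-D3(BJ)/def2-SVP throughout: electronic energies in the gas phase, with barriers from the minimum at the reactant end of the path. This step's barrier is 83.4 kcal/mol at B3LYP-D3(BJ)/def2-SVP and 82.7 kcal/mol at ωB97M-V/def2-TZVP: it moves by -0.7 kcal/mol. Of its class 119 steps are computed alike: for them that move has a median of -0.3 kcal/mol, and eight of ten lie between -3.0 kcal/mol and +3.2 kcal/mol: this step lies inside that span. A small median move, -0.3 kcal/mol: the allowance is what to mind; what carries over to a next step computed alike is the barrier at B3LYP-D3(BJ)/def2-SVP plus the class's median, with an allowance of 3.5 kcal/mol, as an estimate of the barrier at ωB97M-V/def2-TZVP: it held in eight of ten or more of these steps. This step's own barriers, 83.4 kcal/mol at B3LYP-D3(BJ)/def2-SVP and 82.7 kcal/mol at ωB97M-V/def2-TZVP, differ by 0.7 kcal/mol; once the median is added the distance is 0.4 kcal/mol (the sum: 83.1 kcal/mol): within the allowance. This step is itself among the 119 steps counted.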